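The methyl member: `C[C:4](=[O:10])[CH:8]=[C:3]=[O:9].C[C:6](CF)=[O:5]>>C[C:4]1=[CH:8][C:3](=[O:9])[O:5][C@@:6](C)(CF)[O:10]1`. The trifluoromethyl member: `FC(F)(F)[C:4]([CH:8]=[C:3]=[O:9])=[O:10].C[C:6](CF)=[O:5]>>C[C@@:6]1(CF)[O:10][C:4](C(F)(F)F)=[CH:8][C:3](=[O:9])[O:5]1`.

The pair shown is made of two reactions of a single class: each time, from left to right as drawn, a [4+2] cycloaddition of an alpha-oxoketene with a carbonyl compound to a 1,3-dioxin-4-one.

The methyl member and the trifluoromethyl member share one left-hand partner, a ketone in which C6 carries a methyl group and a fluoromethyl group and is double-bonded to O5. Beside it, on the left-hand side of each, stands an alpha-oxoketene: a chain in which O10 is double-bonded to C4, C4 is joined to C8, C8 is double-bonded to C3, and C3 is double-bonded to O9. The right-hand side of each is one molecule that contains a six-membered ring. Going round that ring, one meets C4, C8, C3, O5, C6 and O10. The new bonds on the right-hand side are O10-C6 and C3-O5. O10-C4, C8-C3 and C6-O5 each drop to a single bond, and C4-C8 rises to a double bond. The one group that is changed is the group on C4: a methyl group in the methyl member, a trifluoromethyl group in the trifluoromethyl member. On both sides this group is bonded directly to C4, an atom whose bonds change, and C4 is next to O10, an atom of the new bond O10-C6.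

One definition serves both members: right-hand side less left-hand side, taken between the separate, relaxed molecules of the two sides; the reaction energies compared are electronic ones, for the gas phase; two reaction energies within 1.0 kcal/mol of each other are too close to call; otherwise the more negative one is named as the lower; the same structures, those optimised at B3LYP-D3(BJ)/def2-SVP, are used at both levels. At B3LYP/def2-SVP the methyl member shows a reaction energy of -25.2 kcal/mol, the trifluoromethyl member one of -23.5 kcal/mol; the methyl member's reaction energy is the lower of the two, by 1.7 kcal/mol. Taken at B3LYP-D3(BJ)/def2-SVP, the reaction energy is -31.5 kcal/mol in the methyl member's case and -29.9 kcal/mol in the trifluoromethyl member's: the methyl member is lower in reaction energy by 1.6 kcal/mol. The trifluoromethyl member's reaction energy less the methyl member's equals the energy of an exchange on paper, in which the trifluoromethyl member's reaction runs forwards and the methyl member's backwards. The methyl member's reaction energy shifts by -6.3 kcal/mol between B3LYP/def2-SVP and B3LYP-D3(BJ)/def2-SVP; the trifluoromethyl member's shifts by -6.4 kcal/mol; the difference reads +1.7 kcal/mol at B3LYP/def2-SVP and +1.6 kcal/mol at B3LYP-D3(BJ)/def2-SVP and so changes by 0.1 kcal/mol. Within the class (828 counted pairs from 470 reactions), a pair's difference changes by a median of 0.5 kcal/mol, against 5.6 kcal/mol for a reaction energy alone, both as sizes; in eight pairs out of ten the change is 1.1 kcal/mol or less; a lower member is named at B3LYP/def2-SVP in 572 pairs; at B3LYP-D3(BJ)/def2-SVP that member stays lower in 503, gives way in 1, and the call is too close in 68; this pair is one of the pairs counted for the class. Looking ahead to the next pair of this class, carry the difference at B3LYP/def2-SVP over unchanged; eight times out of ten the difference at B3LYP-D3(BJ)/def2-SVP lies within 1.1 kcal/mol of that; of the 572 ranked pairs the ranking survives in 503; a difference changes by 0.5 kcal/mol in the median, a reaction energy on its own shifts by 5.6 kcal/mol: at least twice as much; whether either level is right in itself, these counts do not say. Carried over unchanged, this pair's difference would be off by 0.1 kcal/mol, within the 1.1 kcal/mol allowed; and the methyl member keeps the lower reaction energy from B3LYP/def2-SVP to B3LYP-D3(BJ)/def2-SVP.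

How often such an estimate holds was counted on some computed cases of the class; for further cases it may hold less often.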